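The bonds that have to be made and broken carry their atom labels in the drawn reaction, `C1CC1[CH2:5][OH:1].C/[CH:2]=[N:3]/C>>C1CC1[CH:5]=[O:1].C[CH2:2][NH:3]C`. As drawn, from left to right, this step is an uncatalysed transfer of two hydrogens from an alcohol to an imine.

On the left stand cyclopropylmethanol, `[OH:1][CH2:5]C1CC1`, and the imine `C/[CH:2]=[N:3]/C`; on the right stand cyclopropanecarbaldehyde, `[O:1]=[CH:5]C1CC1`, and ethylmethylamine, `C[CH2:2][NH:3]C`. On the product side H5-C5 and O1-H1 are gone, and H5-C2 and H1-N3 are the new bonds. C5-O1 rises to a double bond, and C2-N3 drops to a single bond. In the alcohol, C5 bears the cyclopropyl ring, O1, H5 and one further hydrogen. In the imine, C2 bears a methyl group and one hydrogen, and N3 bears a methyl group. In the aldehyde, C5 carries one hydrogen beside the ring; in the amine, C2 carries two hydrogens, one of them the former H5, and N3 carries the former H1.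

The geometries come from B3LYP-D3(BJ)/def2-SVP and stay the same at both levels; the energies are electronic, in the gas phase; reaction energies are differences between the separate, relaxed molecules of the two sides. For this step the calculation gives a reaction energy of -7.9 kcal/mol at B3LYP-D3(BJ)/def2-SVP and of -5.9 kcal/mol at B3LYP-D3(BJ)/def2-TZVP, a shift of +2.0 kcal/mol. For this class (168 counted steps), the shift has its median at +2.1 kcal/mol; +1.2 kcal/mol to +3.2 kcal/mol holds eight of ten; this step, one of those counted, lies inside that span. As to a further step of the class, the reaction energy at B3LYP-D3(BJ)/def2-TZVP is estimated as the one at B3LYP-D3(BJ)/def2-SVP plus 2.1 kcal/mol; 1.1 kcal/mol is the margin, as far as that span reaches from the median; such a margin covers the move from one level to the other and says nothing of the error left at the second. Worked on this step, -7.9 kcal/mol plus 2.1 kcal/mol makes -5.8 kcal/mol, against -5.9 kcal/mol at B3LYP-D3(BJ)/def2-TZVP, 0.1 kcal/mol away, inside the margin.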